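`FC(F)(F)[C:4]([CH:3]=[C:8]=[O:7])=[O:5].CCC[CH:9]=[O:1]`

Take the bonds that have to be made and broken, O5-C9 and C8-O1 among them, and read them off the labelled reaction: `FC(F)(F)[C:4]([CH:3]=[C:8]=[O:7])=[O:5].CCC[CH:9]=[O:1]>>CCC[C@@H:9]1[O:5][C:4](C(F)(F)F)=[CH:3][C:8](=[O:7])[O:1]1`. The step drawn here, read from left to right, is a [4+2] cycloaddition of an alpha-oxoketene with a carbonyl compound to a 1,3-dioxin-4-one.

What do you have on the left? One molecule is the alpha-oxoketene `[O:7]=[C:8]=[CH:3][C:4](=[O:5])C(F)(F)F`: its ketene unit runs through C3, C8 and O7, and its ketone group is C4 with O5. The other is butanal, `CCC[CH:9]=[O:1]`, whose aldehyde group is C9 with O1. And on the right? You find one molecule, `CCC[C@H:9]1[O:1][C:8](=[O:7])[CH:3]=[C:4](C(F)(F)F)[O:5]1`, built around a six-membered ring. Which bonds are new? O5-C9 forms, joining the ketone oxygen of the alpha-oxoketene to the aldehyde carbon. C8-O1 forms, joining the ketene carbon to the aldehyde oxygen. What is gone? No atom leaves, and no two atoms joined on the left are parted on the right. What you lose are double bonds: O5-C4 drops to a single bond, C9-O1 drops to a single bond, and C3-C8 drops to a single bond. C4-C3 rises to a double bond. What sits at the reacting atoms? C4 carries the trifluoromethyl group, and C3 carries a hydrogen. C9 carries a propyl chain and a hydrogen, and in the product it is a stereocentre, drawn with one configuration.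

Energies, geometries and harmonic frequencies alike come from B3LYP-D3(BJ)/def2-SVP, gas phase; both reaction energies are taken between the separate, relaxed molecules of the two sides, the reactant side's energy being taken off the product side's; the class is one in which two molecules become one; 298.15 K, every species an ideal gas at 1 atm. The correction of this step is +19.9 kcal/mol: its reaction energy is -32.9 kcal/mol in electronic energy and -13.0 kcal/mol in free energy. +15.9 kcal/mol is the entropy term by itself: two freely moving molecules have become one, which trades translation and rotation for vibration; the rest of the correction, +4.0 kcal/mol, is zero-point energy and thermal enthalpy. Over 22,021 computed steps of every class in which two molecules become one (up to 28 non-hydrogen atoms), around a median of +18.1 kcal/mol, four in five of the corrections lie from +16.1 kcal/mol to +19.7 kcal/mol; for a similar step of a class not counted here: add 18.1 kcal/mol to its electronic reaction energy; margin 2.0 kcal/mol. The margin is too narrow for some kinds of joining, though, whose correction is only about 15 kcal/mol. Among 473 counted steps of this class the median correction is +19.7 kcal/mol; +18.8 kcal/mol to +20.5 kcal/mol holds four in five; this step lies inside that range. Knowing the class sharpens the estimate: add 19.7 kcal/mol to the electronic reaction energy of a further step to reach the one in free energy, margin 0.9 kcal/mol, as far as that range reaches from the median; the two margins come from how far the corrections scatter; the error of the level itself is in neither. This step by the coarser rule: -14.8 kcal/mol, against -13.0 kcal/mol from the calculation, a gap of 1.8 kcal/mol, inside that rule's margin of 2.0 kcal/mol. With the class known, -32.9 kcal/mol plus 19.7 kcal/mol comes to -13.2 kcal/mol, which leaves 0.2 kcal/mol to the computed -13.0 kcal/mol, inside the class's margin of 0.9 kcal/mol; the nearer estimate is the class's.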